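`FC(F)(F)c1ccc([C:9]#[N+:2][N-:3][C:6](c2ccccc2)=[O:4])cc1`

Notes for later: which of C9-O4, C9-N2, N3-C6 and C6-O4 has to be made, and which broken, in `FC(F)(F)c1ccc([C:9]#[N+:2][N-:3][C:6](c2ccccc2)=[O:4])cc1>>FC(F)(F)c1ccc(-[c:9]2[o:4][c:6](-c3ccccc3)[n:3][n:2]2)cc1`?

The step drawn here, read from left to right, is a ring closure of an N-acyl nitrile imine to a 1,3,4-oxadiazole.

Start with the reactant. It is an open chain with two formal charges, plus on N2 and minus on N3, and the molecule as a whole is neutral. The reacting atoms are linked in the sequence C9, N2, N3, C6, O4, with C9 and O4 as the two ends of the chain. C9 is triple-bonded to N2 and bears a benzene ring, and that ring has a trifluoromethyl group para to C9. N3 is singly bonded to C6. C6 is double-bonded to O4 and bears a plain phenyl group.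

The product is an oxadiazole with no formal charges anywhere. It holds a five-membered ring of two carbons, two nitrogens and one oxygen.

C9-O4 is the one new bond, and it closes that ring by joining the two ends of the chain. No bond is gone on the product side. The other changes in the drawing are changes of bond multiplicity. C9-N2, triple in the reactant, is a double bond in the product. N3-C6 rises to a double bond. C6-O4 drops to a single bond. O4 has one neighbour in the reactant and two in the product, C6 and C9. C9 has two neighbours in the reactant and three in the product: N2, O4 and the carbon of its benzene ring.

Reaction energies are differences between the reactant and the product, each at its lowest located minimum; the comparison is of electronic energies in the gas phase; one set of geometries, optimised at B3LYP-D3(BJ)/def2-SVP, serves both levels.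

This step's reaction energy is -31.9 kcal/mol at B3LYP/def2-SVP and -32.9 kcal/mol at B3LYP-D3(BJ)/def2-SVP: the reaction energy shifts by -1.0 kcal/mol.

Within the class, over 134 counted steps, the same change of level shifts the reaction energy by -0.9 kcal/mol in the median, by -1.0 kcal/mol to -0.5 kcal/mol in eight of ten; among those counted, this step lies at the lower end of that span.

For a further step of this class, the reaction energy at B3LYP-D3(BJ)/def2-SVP is estimated as the one at B3LYP/def2-SVP less 0.9 kcal/mol, with a margin of 0.4 kcal/mol (how far that span reaches from its median); that margin is on the change of level alone.

Applied to this step, the rule turns -31.9 kcal/mol into -32.8 kcal/mol (less 0.9 kcal/mol); the value computed at B3LYP-D3(BJ)/def2-SVP is -32.9 kcal/mol; the two values lie 0.1 kcal/mol apart, inside the margin. With the geometries unchanged, a better level, ωB97M-V/def2-TZVP, gives this step a reaction energy of -41.9 kcal/mol.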